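When these two molecules close up into a ring, how far along is each of the two new bonds at the transition state?

Start from the drawing: `[CH:9]#[N+:2][S-:7].COC[C:8]#[N:1]>>COC[c:8]1[s:7][n:2][cH:9][n:1]1`. As drawn, from left to right, this step is a 1,3-dipolar cycloaddition of a nitrile sulfide to a nitrile. Partner A is `[CH:9]#[N+:2][S-:7]`, which bears N2, S7 and C9, and partner B is `COC[C:8]#[N:1]`, which bears N1 and C8.

Now read the structures. In partner A, N2 stands in the middle, with C9 and its hydrogen on one side and S7 on the other. In partner B, the methoxymethyl group sits on C8, and C8 is triple-bonded to N1. The product is a five-membered ring. Two bonds form, C9-N1 and S7-C8, and no bond is drawn as breaking. You can see that each end of partner A has to find one end of partner B: C9 goes to the nitrogen, and S7 goes to the carbon that carries the methoxymethyl group. What stays open? You want the lengths of the new bonds at the saddle point, the electrons passing between the partners, and the price of bending each molecule.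

Go to the saddle point, which has a single imaginary frequency of 334i cm-1. Its geometry shows C9-N1 at 2.14 Å and S7-C8 at 2.64 Å at the transition state. Set those beside a C9-N1 distance of 1.37 Å at the product end of the path and an S7-C8 distance of 1.74 Å.

Now for bond orders: bond orders are Wiberg bond orders in the IAO basis and charges are IAO charges, at B3LYP-D3(BJ)/def2-SVP. How far has each new bond come? The calculation finds a bond order of 0.26 for C9-N1 at the transition state and a bond order of 0.23 for S7-C8. C9-N1 has covered 20% of the way to its product bond order, and S7-C8 has covered 20% of the way to its product bond order. At the transition state, C9-N1 and S7-C8 are about equally far along. The two triple bonds of the drawing stand at a bond order of 2.31 for C9-N2 at the transition state and a bond order of 2.63 for N1-C8. The path runs in one stage, and this is an early transition state.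

Which partner gives up electrons? Partner A has given up 0.06 e of charge at the transition state, and partner B has taken up 0.06 e of charge at the transition state. On S7 you go from -0.10 e on S7 at the reactant end of the path to -0.01 e on S7 at the transition state.

Next, the energy. Energies are given in free energy (low modes after Grimme, 1 M) at ωB97M-V/def2-TZVP//B3LYP-D3(BJ)/def2-SVP in the gas phase, unless something else is named, and a barrier is counted from the complex of the two partners. How high is the barrier? The calculation gives a 14.6 kcal/mol barrier in free energy (low modes after Grimme, 1 M) above the complex of the two partners at ωB97M-V/def2-TZVP//B3LYP-D3(BJ)/def2-SVP in the gas phase.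

What does it cost to bend each partner into shape? The electronic distortion energy of partner A at B3LYP-D3(BJ)/def2-SVP in the gas phase, 14.0 kcal/mol, is larger than that of partner B, 5.1 kcal/mol. The 14.0 kcal/mol of electronic energy to distort partner A, the 5.1 kcal/mol of electronic energy to distort partner B and the electronic interaction energy of -16.4 kcal/mol between them add up to the barrier of 2.7 kcal/mol in electronic energy above the separated molecules at B3LYP-D3(BJ)/def2-SVP in the gas phase.

And where does the step end? The path closes with a reaction energy of -48.2 kcal/mol in free energy (low modes after Grimme, 1 M) between the minima at the two ends of the path at ωB97M-V/def2-TZVP//B3LYP-D3(BJ)/def2-SVP in the gas phase.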